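`C[CH:7]([N:4]=[CH2:5])[C:9](=O)O`

What sits at the reacting atoms? C7 carries a methyl group, one hydrogen, the carboxylic acid carbon C9 and the nitrogen N4. N4 is joined by a double bond to the methylene end C5, and one of the two hydrogens on C5 is H5. C9 bears a carbonyl oxygen and a hydroxyl group and has no hydrogen of its own. The molecule holds no ring.

What does the step turn this molecule into? The step as drawn is `C[CH:7]([N:4]=[CH2:5])[C:9](=O)O>>C[CH:7]=[N+:4]=[CH-:5].O=[CH:9]O`. One molecule stands on the left and two stand on the right.

By its class are meant the steps of two public data sets, computed anew, that share its pattern of bonds formed, broken and changed in order between the same elements.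

Which bonds change, and between which atoms? Two bonds break and one forms. C5-H5 breaks and C9-H5 forms, so H5 passes from the methylene end C5 to the acid carbon C9. C7-C9 breaks, and this parts the acid carbon from the chain. C7-N4 rises to a double bond.

What is new in the products? `[CH-:5]=[N+:4]=[CH:7]C` has N4 with double bonds on both sides and a formal positive charge, and C5 with one hydrogen and a formal negative charge. `O=[CH:9]O` is formic acid, with C9 now bearing the former H5.

Which groups stay as they are? The methyl group and the hydrogen on C7 stay in place, as do the carbonyl oxygen and the hydroxyl group on C9. The double bond between N4 and C5 is drawn on both sides.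

Electronic energies in the gas phase, barriers from the minimum at the reactant end of the path; both levels on geometries from B3LYP-D3(BJ)/def2-SVP.

From M06-2X/def2-TZVP to ωB97M-V/def2-TZVP this step's barrier goes from 72.8 kcal/mol to 72.9 kcal/mol: by +0.1 kcal/mol. Of its class 48 steps are computed alike: for them that move has a median of +0.3 kcal/mol, and eight of ten lie between -0.4 kcal/mol and +1.1 kcal/mol: this step lies inside that span. Between M06-2X/def2-TZVP and ωB97M-V/def2-TZVP the class's median move is small, +0.3 kcal/mol: on a next step of this class computed alike it is the allowance that counts: 0.8 kcal/mol around the barrier at M06-2X/def2-TZVP with the median added, as in eight of ten or more of these steps. For this step the sum is 73.1 kcal/mol and the barrier at ωB97M-V/def2-TZVP 72.9 kcal/mol: 0.2 kcal/mol apart, within the allowance; without the median added the miss is 0.1 kcal/mol; this step is itself among the 48 steps counted.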